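`CC(=O)[CH:3]=[N+:9]=[N-:2].FC(F)[C:4]#[CH:5]>>CC(=O)[C@H:3]1[N:9]=[N:2][C:4](C(F)F)=[CH:5]1`

`[CH2:3]=[N+:9]=[N-:2].FC(F)[C:4]#[CH:5]>>FC(F)[C:4]1=[CH:5][CH2:3][N:9]=[N:2]1`

The pair shown is made of two reactions of a single class: from left to right as drawn, a 1,3-dipolar cycloaddition of a diazo compound to an alkyne each time.

The two structures differ in one group: an acetyl group in the acetyl member, a hydrogen atom in the hydrogen member. The left-hand side of each reaction has two separate molecules. One is the diazo compound, with the chain C3, N9, N2, a formal positive charge on N9 and a formal negative charge on N2; C3 bears the changed group and one further hydrogen atom. The other is the alkyne, with the triple bond C5-C4 and a difluoromethyl group on C4. The right-hand side of each reaction has one molecule, a ring of five atoms in the sequence C3, N9, N2, C4, C5, with the formal charges gone. Two bonds are new on that side: C3-C5 and N2-C4. C3-N9 drops to a single bond, and C5-C4 is now a double bond. None of the bonds between labelled atoms is lost outright. On both sides the changed group sits directly on C3, an atom whose bonds change: on the left-hand side C3 is the end of the diazo chain, and on the right-hand side it is the ring carbon bonded to N9 and C5.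

Right-hand side less left-hand side, taken between the separate, relaxed molecules of the two sides: that is either member's reaction energy; two reaction energies within 1.0 kcal/mol of each other are too close to call; otherwise the more negative one is named as the lower; reactants and products keep their gas-phase structures, and the solvent model is applied to these in a single-point calculation; the four reaction energies are electronic energies, computed at B3LYP-D3(BJ)/def2-SVP.

Taken in the gas phase, the reaction energy is -49.7 kcal/mol in the acetyl member's case and -58.6 kcal/mol in the hydrogen member's: a difference of 8.9 kcal/mol, and the hydrogen member lies lower.

In a conductor-like polarizable continuum model of acetonitrile, -49.0 kcal/mol is computed as the reaction energy of the acetyl member, -60.0 kcal/mol as that of the hydrogen member, so that the hydrogen member lies 11.0 kcal/mol lower.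

Subtracting the acetyl member's reaction energy from the hydrogen member's gives the energy of a formal exchange: the hydrogen member's reaction forwards, the acetyl member's backwards.

The shifts from the gas phase to the conductor-like model of acetonitrile are +0.7 kcal/mol (the acetyl member) and -1.4 kcal/mol (the hydrogen member); the difference between the two changes by 2.1 kcal/mol, from -8.9 kcal/mol to -11.0 kcal/mol.

Within the class (329 counted pairs from 315 reactions), a pair's difference changes by a median of 0.6 kcal/mol, against 1.0 kcal/mol for a reaction energy alone, both as sizes; in eight pairs out of ten the change is 1.6 kcal/mol or less; a lower member can be named in the gas phase in 261 pairs: in the conductor-like model of acetonitrile the same member is lower in 227, the other in none, and the call is too close in 34; this pair was itself counted.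

On a further pair from this class, the difference in the conductor-like model of acetonitrile can be put equal to the one in the gas phase, a rule that is off by 1.6 kcal/mol or less eight times out of ten; of the 261 ranked pairs the ranking survives in 227; single reaction energies are shifted more, but less than twice as much: 1.0 kcal/mol against 0.6 kcal/mol in the median; the 1.6 kcal/mol reflects how the differences scatter, not how accurate the continuum model is.

Held against that rule, this pair's difference changes by 2.1 kcal/mol, outside the rule's 1.6 kcal/mol; the ranking is the same both times: the hydrogen member lies lower in the gas phase and in the conductor-like model of acetonitrile.

How often such an estimate holds was counted on some computed cases of the class; for further cases it may hold less often.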